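How high is the barrier of this step, and which of its several numbers should I quote?

Start with the reactant as drawn, `C[N:6]1[C:4](=O)[CH2:7][C@H:8]1CC#N`. The drawn ring has four members. N6 carries the methyl group, C4 carries the carbonyl oxygen, C7 is the ring methylene, and C8 carries the cyanomethyl group. On the way to `C[N:6]=[C:4]=O` and `[CH2:7]=[CH:8]CC#N`, C7-C4 breaks and C8-N6 breaks, and C7-C8 rises to a double bond, as does N6-C4.

As drawn, from left to right, this step is a [2+2] cycloreversion of a beta-lactam to an alkene and an isocyanate.

From the structures, the forecaster reasoned that trading two sigma bonds for two pi bonds costs energy. It expected the open products to pay part of that back, so the step should still end uphill. The forecaster reasoned that two sigma bonds stretching at once would make a hard climb, and that a polar path should ease it somewhat.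

Before any energy, one convention: energies are given in electronic energy at ωB97M-V/def2-TZVP//B3LYP-D3(BJ)/def2-SVP in the gas phase, unless something else is named, and a barrier is counted from the reactant at its lowest located minimum. For the top of the climb, the calculation finds a barrier in electronic energy above the reactant at its lowest located minimum at ωB97M-V/def2-TZVP//B3LYP-D3(BJ)/def2-SVP in the gas phase that comes to 59.7 kcal/mol. The blind forecast of 54.0 kcal/mol for the barrier in electronic energy above the reactant at its lowest located minimum at ωB97M-V/def2-TZVP//B3LYP-D3(BJ)/def2-SVP in the gas phase was 5.7 kcal/mol too low. The step as a whole carries a reaction energy of 19.6 kcal/mol in electronic energy between the separate, relaxed molecules of the two sides at ωB97M-V/def2-TZVP//B3LYP-D3(BJ)/def2-SVP in the gas phase. As to the energy of the products, the blind forecast of 12.0 kcal/mol for the reaction energy in electronic energy between the separate, relaxed molecules of the two sides at ωB97M-V/def2-TZVP//B3LYP-D3(BJ)/def2-SVP in the gas phase was 7.6 kcal/mol too low.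

Now take the other kinds of energy at the same saddle point. Zero-point energy is the next kind, and with it the step has a barrier in electronic energy with zero-point energy above the reactant at its lowest located minimum at ωB97M-V/def2-TZVP//B3LYP-D3(BJ)/def2-SVP in the gas phase that comes to 56.3 kcal/mol. Enthalpy comes after that, with a barrier in enthalpy above the reactant at its lowest located minimum at ωB97M-V/def2-TZVP//B3LYP-D3(BJ)/def2-SVP in the gas phase that comes to 56.8 kcal/mol. Going from electronic energy to free energy (harmonic, 1 atm) at B3LYP-D3(BJ)/def2-SVP in the gas phase lowers the barrier, counted from the reactant at its lowest located minimum, by 4.1 kcal/mol. That free energy appears as a barrier in free energy (harmonic, 1 atm) above the reactant at its lowest located minimum at ωB97M-V/def2-TZVP//B3LYP-D3(BJ)/def2-SVP in the gas phase that comes to 55.6 kcal/mol.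

The treatment of low modes after Grimme gives each vibration an entropy between that of a harmonic oscillator and that of a free rotor, the softer the vibration the closer to the rotor, while zero-point energy and enthalpy stay harmonic. With that treatment, the calculation has a barrier in free energy (low modes after Grimme, 1 atm) above the reactant at its lowest located minimum at ωB97M-V/def2-TZVP//B3LYP-D3(BJ)/def2-SVP in the gas phase that comes to 55.8 kcal/mol. The standard state comes next, and there the step shows a barrier in free energy (low modes after Grimme, 1 M) above the reactant at its lowest located minimum at ωB97M-V/def2-TZVP//B3LYP-D3(BJ)/def2-SVP in the gas phase that comes to 55.8 kcal/mol.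

Back in electronic energy, the starting point can be chosen too, and the path then has a barrier in electronic energy above the minimum at the reactant end of the path at ωB97M-V/def2-TZVP//B3LYP-D3(BJ)/def2-SVP in the gas phase that comes to 59.7 kcal/mol.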